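Let us put the step on the board: `C#[C:1][CH:6](C)[NH:7][C:9](C)=O>>[H]/[N:7]=[CH:6]/C.C#[C:1][C:9](C)=O`. The forecaster pictured a four-centre shift, a carbon-carbon bond migrating across an amide linkage.

Let us read the drawing slowly. C6 carries a methyl group, a hydrogen, the alkynyl carbon C1 and N7. N7 is joined to the carbonyl carbon C9, and C9 carries its oxygen and a second methyl group. On the right we have two molecules: an imine built from C6 and N7, and a ketone in which C1 is bonded to C9. So C9-C1 forms, C6-C1 breaks, N7-C9 breaks, and C6-N7 rises to a double bond. The reacting atoms C1, C6, N7 and C9 make up a ring of four atoms at the transition state.

The forecaster reasoned that a shift of this kind has no easy orbital pathway. The migrating alkynyl group could lend some of its electron density to the bridging atoms, and that should help a little. The methyl group on C6 and the lone pair on N7 should also ease the birth of the imine. The forecaster argued that the loss of the amide linkage and the four-membered array should outweigh these aids. It concluded that the barrier should stand well above that of a normal pericyclic step through six centres. The forecaster judged the overall exchange of bonds to be moderately uphill. It therefore expected a central transition state. At that point C6-C1 should be clearly stretched. The forecaster expected N7-C9 to be less extended, because amide bonds are short to begin with.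

Now we turn to the calculation, and we start at the saddle point itself, which carries a single imaginary frequency of 794i cm-1. Which atoms take part in that motion? C6-C1 makes up 44% of the stretching of the three forming and breaking bonds in the imaginary mode, C9-C1 makes up 31% of the stretching of the three forming and breaking bonds in the imaginary mode, and N7-C9 makes up 25% of the stretching of the three forming and breaking bonds in the imaginary mode.

For the climb we agree on one convention: barriers are counted from the minimum at the reactant end of the path; unless something else is named they are given in electronic energy, in the gas phase, at M06-2X/def2-TZVP//B3LYP-D3(BJ)/def2-SVP. How high is the saddle point, then? With the saddle point and the minima on both sides kept as optimised at B3LYP-D3(BJ)/def2-SVP, the barrier in electronic energy above the minimum at the reactant end of the path in the gas phase comes to 85.0 kcal/mol at B3LYP-D3(BJ)/def2-SVP, 87.3 kcal/mol at ωB97M-V/def2-TZVP and 88.3 kcal/mol at M06-2X/def2-TZVP. The blind forecast of 64.0 kcal/mol for the barrier in electronic energy above the minimum at the reactant end of the path at M06-2X/def2-TZVP//B3LYP-D3(BJ)/def2-SVP in the gas phase was 24.3 kcal/mol too low. The same profile has a 28.2 kcal/mol reaction energy in electronic energy between the minima at the two ends of the path at M06-2X/def2-TZVP//B3LYP-D3(BJ)/def2-SVP in the gas phase.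

Let us go through the ring on the board, bond by bond, beginning at the bond that lets go of the alkynyl carbon. The optimised structures have C6-C1 measuring 1.47 Å at the reactant end of the path and C6-C1 measuring 2.01 Å at the transition state. On this distance, the forecast of 2.05 Å for C6-C1 was 0.04 Å too long, which counts as a hit. Next we take the link between nitrogen and the carbonyl carbon, with N7-C9 measuring 1.38 Å at the reactant end of the path and N7-C9 measuring 1.68 Å at the transition state. The forecast of 1.75 Å for N7-C9 was 0.07 Å too long, which counts as a hit. On the other side of the alkynyl carbon the computed path has C9-C1 measuring 1.78 Å and C9-C1 measuring 1.47 Å at the product end of the path. C9-C1 at the transition state, 1.78 Å, is shorter than C6-C1, 2.01 Å, and along the path C6-C1 and C9-C1 change together.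

One definition goes on the board now: by bond order is meant the Wiberg bond order in the IAO basis, by charge the IAO charge, at B3LYP-D3(BJ)/def2-SVP. The carbon side of the ring has C9-C1 with a bond order of 0.60 at the transition state and C6-C1 with a bond order of 0.37. The nitrogen side has N7-C9 with a bond order of 0.64 and C6-N7 with a bond order of 1.30.

We can follow the atoms in the same way. For the alkynyl carbon we write down C1 with a charge of -0.04 e at the reactant end of the path and C1 with a charge of -0.18 e at the transition state. For the nitrogen we write down N7 with a charge of -0.34 e at the reactant end of the path and N7 with a charge of -0.44 e at the transition state.

How far has each bond come at the saddle point? C9-C1 has covered 58% of the way to its product bond order, and C6-C1 has covered 64% of the way to its product bond order. N7-C9 has covered 46% of the way to its product bond order, and on average the three forming and breaking bonds stand at 56% of their change in bond order. The same structure carries a synchronicity of 0.91 at the transition state. Where does that place the saddle point on the path? The blind forecast that the transition state would be central holds: the saddle point is central.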